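`Br/[CH:8]=[CH:9]/[CH:3]=[CH2:5].O=C/[CH:1]=[CH:7]/C(F)(F)F>>O=C[C@@H:1]1[CH2:5][CH:3]=[CH:9][C@@H:8](Br)[C@H:7]1C(F)(F)F`

`Br/[CH:8]=[CH:9]/[CH:3]=[CH2:5].CC/[CH:7]=[CH:1]/C=O>>CC[C@H:7]1[C@@H:8](Br)[CH:9]=[CH:3][CH2:5][C@@H:1]1C=O`

Read from left to right, both reactions drawn here are of one class: each is a Diels-Alder reaction.

One change separates the two structures: the trifluoromethyl member carries a trifluoromethyl group on C7, and the ethyl member carries an ethyl group there. Everything else is identical, atom for atom. The diene in both is a bromodiene, a chain of four carbons running C8, C9, C3, C5, with bromine on C8 and a methylene end at C5. Its partner in both is an unsaturated aldehyde, with a formyl group on C1 and the changed group on C7.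

For both reactions, two bonds form: C5-C1 and C8-C7. Nothing breaks outright. C9-C8 drops to a single bond. C5-C3 drops to a single bond. C1-C7 drops to a single bond. C3-C9 rises to a double bond.

Note on position: the changed group is bonded directly to a reacting atom. C7 is one end of the new bond C8-C7. The bromine-bearing C8 is the other end of that bond, and C1 is the ring neighbour on the far side of C7.

Each product is a cyclohexene, a six-membered carbon ring running C1, C5, C3, C9, C8, C7. Its three substituents stand on adjacent ring carbons, and C5 is its methylene.

Both media are asked on one set of geometries, optimised in the gas phase; two barriers that lie 1.0 kcal/mol or less apart count as too close to call; all barriers here are electronic energies from one level, B3LYP-D3(BJ)/def2-SVP; both members' barriers are counted from the separated molecules.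

The trifluoromethyl member's barrier stands at 9.3 kcal/mol and the ethyl member's at 12.1 kcal/mol in the gas phase: the trifluoromethyl member has the lower one, by 2.8 kcal/mol.

In a conductor-like polarizable continuum model of acetonitrile one finds a barrier of 10.3 kcal/mol for the trifluoromethyl member and of 13.9 kcal/mol for the ethyl member: the two lie 3.6 kcal/mol apart, and the trifluoromethyl member has the lower barrier.

The change from the gas phase to the conductor-like model of acetonitrile moves the trifluoromethyl member's barrier by +1.0 kcal/mol and the ethyl member's by +1.8 kcal/mol; the ethyl member's barrier less the trifluoromethyl member's makes a gap of +2.8 kcal/mol before the change and of +3.6 kcal/mol after, a move of 0.8 kcal/mol.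

Across 3,459 counted pairs of 3,704 reactions in this class, a single barrier moves by a median of 0.8 kcal/mol, the gap of a pair by a median of 0.4 kcal/mol, signs left aside; eight of ten gaps keep within 1.0 kcal/mol; the order that is called in the gas phase, in 2,014 pairs, stands in the conductor-like model of acetonitrile in 1,714, is turned round in 3 and is too close to call in 297; the count holds this pair too.

Should a further pair of this class come up, take the gap in the gas phase as the estimate of the gap in the conductor-like model of acetonitrile, usually to within 1.0 kcal/mol; a single barrier is another matter: its median move, 0.8 kcal/mol, is at least twice the gap's, 0.4 kcal/mol; the 1.0 kcal/mol comes from the spread of the gaps' moves and holds nothing of the error of the continuum model.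

The gap of this pair moves by 0.8 kcal/mol, which lies within the 1.0 kcal/mol of eight in ten; the order of the two holds, with the trifluoromethyl member the lower in the gas phase as in the conductor-like model of acetonitrile.

How often such an estimate holds was counted on some computed cases of the class; for further cases it may hold less often.

With the geometries unchanged, a better level, ωB97M-V/def2-TZVP, gives gas-phase barriers of 16.9 kcal/mol for the trifluoromethyl member and 18.7 kcal/mol for the ethyl member.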